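`C[C:3](C)([O:1]O)[CH:5]=[O:7]`

Four atoms, O1, C3, C5 and O7, make up the ring in which every bond change of this rearrangement takes place. In the reactant `C[C:3](C)([O:1]O)[CH:5]=[O:7]`, C3 is a quaternary carbon that carries two methyl groups, the hydroperoxy group through O1, and the aldehyde carbon C5, which is double-bonded to O7. In the product `C[C:3]1(C)[O:7][C@@H:5]1[O:1]O`, C3, C5 and O7 are the members of a three-membered ring, and the hydroperoxy group stands on C5. Reading one structure against the other gives the list of changes. C3-O1 breaks. C5-O1 forms, so the hydroperoxy group passes from one carbon to its neighbour. C3-O7 forms, and with it the small ring closes. C5-O7 drops to a single bond.

The drawn structures leave several matters open. Where along the path does the transition state lie? Does the closure of the ring accompany the shift of the hydroperoxy group, or does it come at another time? How high is the barrier?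

Two conventions are needed for what comes next: energies are given in electronic energy at B3LYP-D3(BJ)/def2-SVP in the gas phase, unless something else is named, and a barrier is counted from the minimum at the reactant end of the path, and the bond orders are of Wiberg's kind, in the IAO basis.

The place to begin is the reactant end of the stretch, where the question is how O1 stands relative to its two carbon partners and how O7 stands relative to C3. In the calculation, 1% into the stretch of the path in which the bonds change, the electronic energy at B3LYP-D3(BJ)/def2-SVP in the gas phase stands at 8.8 kcal/mol above the minimum at the reactant end of the path; C5-O1 is 2.19 Å long (bond order 0.10), C3-O7 is 2.39 Å long (0.06), C3-O1 is 1.48 Å long (0.87).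

The next thing to look at is the top of the profile, and its place is given directly: the transition state comes at 67% of the stretch of the path in which the bonds change. At that geometry the same three distances deserve attention, the two contacts of O1 with the carbons on either side and the contact across the ring that is to close. The computed path shows that 67% into the stretch of the path in which the bonds change, the electronic energy at B3LYP-D3(BJ)/def2-SVP in the gas phase stands at 57.3 kcal/mol above the minimum at the reactant end of the path; C5-O1 is 1.52 Å long (bond order 0.74), C3-O7 is 2.26 Å long (0.26), C3-O1 is 2.35 Å long (0.18).

What remains of the second question concerns the ring closure relative to the other changes. On the departure of O1 from C3, the finding is that along the path C3-O7 lags behind C3-O1. On the arrival of O1 at C5, along the path C5-O1 changes before C3-O7. The relative timing of the two events at O1 itself is left open by the calculation, and nothing is claimed on it.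

Finally, the height. The path's own profile yields a 57.3 kcal/mol barrier in electronic energy above the minimum at the reactant end of the path at B3LYP-D3(BJ)/def2-SVP in the gas phase. A single-point evaluation on the same geometries returns a 61.5 kcal/mol barrier in electronic energy above the minimum at the reactant end of the path at ωB97M-V/def2-TZVP//B3LYP-D3(BJ)/def2-SVP in the gas phase.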